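In this case the groups on the reacting atoms can be read straight from the drawing: `c1ccc([N+:8](=[CH2:3])[O-:5])cc1.CC(=O)N[CH:2]=[CH2:1]>>CC(=O)N[C@@H:2]1[O:5][N:8](c2ccccc2)[CH2:3][CH2:1]1`. On the left stands `c1ccc([N+:8](=[CH2:3])[O-:5])cc1`, in which N8 carries a formal positive charge and bears three groups: the phenyl ring, O5 with its formal negative charge, and the methylene carbon C3, joined to N8 by a double bond. Its partner is `CC(=O)N[CH:2]=[CH2:1]`, a two-carbon alkene: C2 carries the nitrogen of the acetamido group and one hydrogen, and C1 is a methylene end.

As drawn, from left to right, this step is a 1,3-dipolar cycloaddition of a nitrone to an alkene.

The product, `CC(=O)N[C@@H:2]1[O:5][N:8](c2ccccc2)[CH2:3][CH2:1]1`, contains a five-membered ring with one oxygen and one nitrogen next to each other. Around that ring run C2, O5, N8, C3 and C1; the phenyl ring stays on N8 and the acetamido group stays on C2. Two bonds form: C3-C1 joins the two methylene carbons, and O5-C2 joins the oxygen to the carbon that bears the acetamido group. In the drawn structures C3-N8 drops to a single bond, and C1-C2 drops to a single bond. The transition state on this path has the endo shape, with the acetamido group as the reference group. The structures name the bonds that must form; the course of the path between its two ends remains open.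

Reading that course takes energies and bond orders. What follows is electronic energy at B3LYP-D3(BJ)/def2-SVP in the gas phase, with each barrier counted from the complex of the two partners, wherever nothing else is named. The bond orders are of Wiberg's kind, in the IAO basis.

The atoms to look at are C3 and C1 on one side, O5 and C2 on the other. 1% into the stretch of the path in which the bonds change, the electronic energy at B3LYP-D3(BJ)/def2-SVP in the gas phase stands at 5.5 kcal/mol above the complex of the two partners; C3-C1 is 2.77 Å long (bond order 0.06), O5-C2 is 2.67 Å long (0.04).

Where does the transition state lie? The transition state is reached at 42% of the stretch of the path in which the bonds change.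

How high is that saddle point? The calculation finds a 13.8 kcal/mol barrier in electronic energy above the complex of the two partners at B3LYP-D3(BJ)/def2-SVP in the gas phase. Beside it stands an 18.9 kcal/mol barrier in electronic energy above the complex of the two partners at ωB97M-V/def2-TZVP//B3LYP-D3(BJ)/def2-SVP in the gas phase.

How far have the two forming bonds come at the transition state? Early or late is judged here by the bond orders: on average the two forming bonds have come 36% of their way at the transition state (early under 40%, late over 60%), which makes it early; the place on the way, in per cent of the stretch, is a second measure.

Do C3-C1 and O5-C2 change together, or one after the other? Along the path O5-C2 lags behind C3-C1. Each bond has its own mark: C3-C1 has made half of its change by 44% of the stretch of the path in which the bonds change, and O5-C2 has made half of its change by 66% of that stretch. The path has a single stage.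

The same two bonds, C3-C1 and O5-C2, are the ones to inspect once more. 98% into the stretch of the path in which the bonds change, the electronic energy at B3LYP-D3(BJ)/def2-SVP in the gas phase stands at 16.8 kcal/mol below the complex of the two partners; C3-C1 is 1.56 Å long (bond order 0.97), O5-C2 is 1.59 Å long (0.82). At 98% of that stretch the path is not yet at its end: the energy there lies 7.7 kcal/mol above the minimum at the product end of the path. For the whole step the calculation gives a -24.5 kcal/mol reaction energy in electronic energy between the minima at the two ends of the path at B3LYP-D3(BJ)/def2-SVP in the gas phase.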